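`[Rh+2:2]<-1<-2<-3<-4(<-[n:5]5c(-c6cccc[cH:6]6)ccc(NC(c6ccc(cc6)S(N)(=O)=O)=O)c5)([O:3]C(=[O:4])C)<-[cH]5[cH]1[cH]4[cH]2[cH-]35`

Next to the metal come the groups on Rh2, laid out here from start to end: `[Rh+2:2]<-1<-2<-3<-4(<-[n:5]5c(-c6cccc[cH:6]6)ccc(NC(c6ccc(cc6)S(N)(=O)=O)=O)c5)([O:3]C(=[O:4])C)<-[cH]5[cH]1[cH]4[cH]2[cH-]35>>[Rh+2:2]<-1<-2<-3<-4<-5([c:6]6c(-c7ccc(c[n:5]71)NC(=O)c1ccc(cc1)S(N)(=O)=O)cccc6)(<-[cH]1[cH]2[cH]3[cH-]4[cH]15)<-[O:3]=C(C)[OH:4]`. In the starting complex Rh2 carries cyclopentadienyl and acetate. N5 of a pyridine ring sits on Rh2 as well, and the carbon beside N5 carries a benzene ring, where C6 holds H6. O3 is the acetate oxygen on Rh2, and O4 is its pendant partner. Far from the metal, the pyridine carries an amide leading to another benzene ring with a sulfonamide. At the start C6 touches Rh2, though no bond is drawn. What happens here is a metalation of an aromatic carbon by rhodium, with the proton passed to a bound carboxylate. By the drawing, Rh2-C6 and H6-O4 form, and C6-H6 breaks. OrbMol v2 (a neural network potential) yielded both energies and geometries.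

The forecaster had the drawing, the type of step and a note on the start, and no number. It reasoned that much of the cost had already been paid, with the aryl ring turned towards the metal and the acetate opened to a single point of attachment, leaving only a short hop of H6 to O4 through a compact ring. It took the cationic rhodium centre to be electrophilic enough to acidify the hydrogen on C6, with O4 as a good internal base, and it saw the closure of the metallacycle as geometrically easy. The remote amide and sulfonamide, it judged, pulled a little electron density from the pyridine without much effect on the barrier, and the unsubstituted cyclopentadienyl ring added little crowding, so it settled on a modest barrier from this prepared minimum. For the overall energy it set the new metal-aryl bond and chelate against the loss of the anionic oxygen donor, with acetic acid still held through O3, and called the step moderately exothermic. It pictured a saddle late in metal-carbon bonding, with the contact between Rh2 and C6 almost formed, the bond from C6 to H6 clearly stretched, and H6 shared between C6 and O4.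

Now the calculation. The system bears a single positive charge, and the counterion was left out. OrbMol v2 aims to copy ωB97M-V/def2-TZVPD; a small network taught at that level on like steps corrected the electronic energies. Zero-point energy is left out of the electronic energies, and a hydrogen moves in this step. Energies are gas-phase electronic energy, counted from the starting minimum. The computation finds an activation barrier of 4.0 kcal/mol. The barrier belongs to one starting conformer. The barrier is counted from the form with one free carboxylate arm, not from the chelate. The guess of 9.0 kcal/mol for the barrier came out 5.0 kcal/mol too high. The end lies 16.4 kcal/mol below the start. On end minus start the forecaster offered -6.0 kcal/mol, which is 10.4 kcal/mol too high.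

Geometry next, atom by atom. Rh2-C6 comes to 2.20 Å at the saddle, against 2.50 Å in the reactant form and 2.02 Å in the product form. The guess for Rh2-C6 in the transition structure, 2.13 Å, came out 0.07 Å too short. In the reactant form C6-H6 is 1.09 Å, at the saddle point 1.28 Å. The guess for C6-H6 in the transition structure, 1.35 Å, proved 0.07 Å too long. At the transition state H6-O4 is 1.41 Å, in the product form 0.98 Å, and at the transition state the angle C6-H6-O4 comes to 164°. The rest of the frame around the metal follows. Rh2-O3 runs from 2.02 Å in the reactant form to 2.06 Å in the transition state and to 2.14 Å in the product form. In the reactant form Rh2-N5 is 2.08 Å, at the saddle point 2.07 Å, in the product form 2.07 Å. The angle N5-Rh2-C6 is 77° at the transition state and 79° in the product form, and the angle O3-Rh2-C6 is 102° at the saddle. The earlier and later steps of the cycle were not computed.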